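`CC(C)(c1ccccc1)[C:1]#[CH:5].Cl[B:9](Cl)[Cl:7]`

Read from the structures, C1 and C5 are the two carbons of a terminal alkyne, and the boron atom B9 is bonded to three chlorine atoms: `CC(C)(c1ccccc1)[C:1]#[CH:5].Cl[B:9](Cl)[Cl:7]>>CC(C)(c1ccccc1)/[C:1](=[CH:5]/[Cl:7])[B:9](Cl)Cl`. The step drawn here, read from left to right, is a haloboration of an alkyne, boron and the halogen adding to one side over four centres. The left side holds two molecules. The alkyne `[CH:5]#[C:1]C(C)(C)c1ccccc1` carries one hydrogen on C5, and C1 is bonded to a carbon bearing two methyl groups and a phenyl ring. The phenyl ring therefore stands on the neighbour of C1, one atom away from the reacting carbon. The partner is boron trichloride, `Cl[B:9](Cl)[Cl:7]`, with B9 at its centre; one of its three chlorine atoms is labelled Cl7. The right side holds one molecule, the alkenyl dichloroborane `CC(C)(/[C:1](=[CH:5]/[Cl:7])[B:9](Cl)Cl)c1ccccc1`. Two bonds are new in it, C1-B9 and C5-Cl7, and one bond is gone, B9-Cl7. Cl7 passes from B9 to C5. C1-C5, a triple bond in the alkyne, is a double bond in the product. At C1 of the product stand B9 and the carbon with the methyl groups and the phenyl ring; at C5 stand Cl7 and the hydrogen. The double bond is drawn with B9 and Cl7 cis to each other. B9 in the product has C1 and two chlorine atoms as its neighbours. All energies are electronic energies in the gas phase; only the level of the energy changes: the geometries are those of B3LYP-D3(BJ)/def2-SVP; each reaction energy is taken between the separate, relaxed molecules of the two sides. This step's reaction energy is -14.0 kcal/mol at M06-2X/def2-TZVP and -15.6 kcal/mol at ωB97M-V/def2-TZVP: the reaction energy shifts by -1.6 kcal/mol. For this class (62 counted steps), the median shift is -1.2 kcal/mol and eight of ten fall between -1.7 kcal/mol and -0.5 kcal/mol; among those counted, this step lies inside that span. For a further step in this class, the class's rule gives its reaction energy at ωB97M-V/def2-TZVP as the one at M06-2X/def2-TZVP less 1.2 kcal/mol, allowing 0.7 kcal/mol, that span's farthest reach from its median; that margin is on the change of level alone. This step by the rule: -14.0 kcal/mol less 1.2 kcal/mol comes to -15.2 kcal/mol, where ωB97M-V/def2-TZVP gives -15.6 kcal/mol; 0.4 kcal/mol apart, inside the margin.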